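`C[C:3]#[N+:5][S-:1].C[C:9](C)=[N:8]CC#N`

Question: with C3-C9 and S1-N8 as the bonds to be made, which bonds are given up in `C[C:3]#[N+:5][S-:1].C[C:9](C)=[N:8]CC#N>>C[C:3]1=[N:5][S:1][N:8](CC#N)[C:9]1(C)C`, and what does each molecule bring to them?

The step drawn here, read from left to right, is a 1,3-dipolar cycloaddition of a nitrile sulfide to an imine.

This way round is one of two ways in which these two partners could add; calculation alone does not settle which way such partners take in an experiment.

C3-C9 forms between the nitrile carbon of the nitrile sulfide and the imine carbon, and S1-N8 forms between the sulfur of the nitrile sulfide and the imine nitrogen. The drawing shows no bond broken outright. What is given up is multiple bonding: C9-N8, double in the imine, drops to a single bond, and C3-N5, triple in the nitrile sulfide, is a double bond in the product. The nitrile sulfide `C[C:3]#[N+:5][S-:1]` carries a methyl group on C3, a formal positive charge on N5 and a formal negative charge on S1. The imine `C[C:9](C)=[N:8]CC#N` carries two methyl groups on C9 and a cyanomethyl group on N8. The product `C[C:3]1=[N:5][S:1][N:8](CC#N)[C:9]1(C)C` is one molecule, and N5 and S1 bear no formal charge in it. Its five-membered ring is built from two carbons, two nitrogens and one sulfur. In that ring S1 stands between the two nitrogens, and the two carbons stand side by side.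

Each reaction energy is the difference between the separate, relaxed molecules of the two sides: what the product side has, less what the reactant side has; energies, geometries and harmonic frequencies alike come from B3LYP-D3(BJ)/def2-SVP, gas phase; the class is one in which two molecules become one. In electronic energy the reaction energy is -26.1 kcal/mol, with zero-point energy -22.1 kcal/mol: this step's correction comes to +4.0 kcal/mol. Zero-point energy is what vibrations hold even at absolute zero; two molecules end as one, so free motion has turned into further vibrations, and the product side holds more zero-point energy. Over 22,029 computed steps of every class in which two molecules become one (up to 28 non-hydrogen atoms), the correction has a median of +4.5 kcal/mol, and four in five lie between +3.4 kcal/mol and +5.6 kcal/mol; a step of an unknown class can go by this: add 4.5 kcal/mol to its electronic reaction energy, give or take 1.1 kcal/mol. That margin comes from the classes counted, most of them cycloadditions, and holds less often outside them. Set apart as this class, 69 counted steps show a median correction of +3.9 kcal/mol, with +3.4 kcal/mol to +4.7 kcal/mol for four in five; this step's own correction lies inside that range. The finer rule puts the reaction energy with zero-point energy of a further step of the class at its electronic reaction energy plus 3.9 kcal/mol, margin 0.8 kcal/mol, as far as that range reaches from the median; it is the correction's spread that the margin measures: how accurate the reaction energy is at this level is another matter. For this step the count of molecules alone leads to -21.6 kcal/mol, the calculation to -22.1 kcal/mol: a gap of 0.5 kcal/mol, inside the count's margin of 1.1 kcal/mol. With the class known, -26.1 kcal/mol plus 3.9 kcal/mol comes to -22.2 kcal/mol, which leaves 0.1 kcal/mol to the computed -22.1 kcal/mol, inside the class's margin of 0.8 kcal/mol; on this step the class's rule is the closer of the two. This step's electronic reaction energy is better taken from ωB97M-V/def2-TZVP, which on the same geometries gives -34.1 kcal/mol.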